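`C=C/[CH:3]=[CH:4]\[CH:8]=[CH:2]/[CH2:5]F>>C=C[CH2:3]/[CH:4]=[CH:8]\[CH:2]=[CH:5]\F`

`C=C/[CH:3]=[CH:4]\[CH:8]=[CH:2]/[CH2:5]C(F)(F)F>>C=C[CH2:3]/[CH:4]=[CH:8]\[CH:2]=[CH:5]\C(F)(F)F`

The two reactions drawn here belong to one class: read from left to right, each is a [1,5]-sigmatropic hydrogen shift.

Single change to keep in mind: C5 bears a fluorine atom in the fluoro member and a trifluoromethyl group in the trifluoromethyl member. Everything else in the two drawings is identical. Each reactant is an open chain of seven carbons with three double bonds: a vinyl group on C3, then the double bonds C3-C4 and C8-C2, and finally the saturated end carbon C5, which carries H5, another hydrogen and the varied group. In both reactions H5-C5 breaks and H5-C3 forms, taking H5 from one end of the reacting stretch to the other. Along that stretch, C3-C4 drops to a single bond, C2-C8 drops to a single bond, C8-C4 rises to a double bond and C5-C2 rises to a double bond. The varied group sits directly on a reacting atom: C5, the atom whose bond to H5 breaks. It stays bonded to C5 in the product. Each product is again an open chain with three double bonds. The vinyl group stays on C3, which is now a saturated carbon with two hydrogens. C8-C4 and C5-C2 are double bonds here, and C5 is an alkene carbon holding one hydrogen and the varied group.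

Gaps of 1.0 kcal/mol or less are left uncalled; no structure is optimised anew for either level: the geometries are those of B3LYP-D3(BJ)/def2-SVP; a barrier means, for both members, the height above the reactant at its lowest located minimum; electronic energy and the gas phase apply to every barrier here.

The fluoro member comes to a barrier of 37.2 kcal/mol at B3LYP-D3(BJ)/def2-SVP, the trifluoromethyl member to one of 40.3 kcal/mol; the gap is 3.1 kcal/mol, and the lower barrier is the fluoro member's.

The barriers at ωB97M-V/def2-TZVP are 38.7 kcal/mol for the fluoro member and 42.6 kcal/mol for the trifluoromethyl member; between the two lies a gap of 3.9 kcal/mol, the fluoro member being the lower.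

With the change of level the fluoro member's barrier moves by +1.5 kcal/mol and the trifluoromethyl member's by +2.3 kcal/mol; taken as the trifluoromethyl member's barrier less the fluoro member's, the gap is +3.1 kcal/mol at B3LYP-D3(BJ)/def2-SVP and +3.9 kcal/mol at ωB97M-V/def2-TZVP, a move of 0.8 kcal/mol.

With 146 pairs of 105 reactions of this class counted, the sizes of the moves have these medians: 2.5 kcal/mol for a barrier, 0.6 kcal/mol for a gap; for eight of ten gaps the move is 0.9 kcal/mol or less; where the gap is called at B3LYP-D3(BJ)/def2-SVP, in 58 pairs, the order holds at ωB97M-V/def2-TZVP in 43, turns in none and is too close to call in 15; this pair is among those counted.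

With a further pair of the class in view, the estimate of the gap at ωB97M-V/def2-TZVP is the gap at B3LYP-D3(BJ)/def2-SVP, to within 0.9 kcal/mol in eight cases of ten; a single barrier is another matter: its median move, 2.5 kcal/mol, is at least twice the gap's, 0.6 kcal/mol; none of these numbers says how accurate either level is.

With 0.8 kcal/mol, the move of this pair's gap lies within the allowance of 0.9 kcal/mol; the pair's order holds: the fluoro member has the lower barrier at B3LYP-D3(BJ)/def2-SVP and at ωB97M-V/def2-TZVP.

How often such an estimate holds was counted on some computed cases of the class; for further cases it may hold less often.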